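The alkyne `CC(C)(Cl)[C:3]#[CH:4]` is terminal: C4 carries one hydrogen, and C3 carries a tertiary carbon that holds a chlorine and two methyl groups. In the sulfenic acid `C[S:9][OH:1]`, S9 carries a methyl group and O1, and O1 carries H1. The reaction as drawn is `CC(C)(Cl)[C:3]#[CH:4].C[S:9][OH:1]>>CC(C)(Cl)/[CH:3]=[CH:4]/[S@:9](C)=[O:1]`.

The step drawn here, read from left to right, is a syn addition of a sulfenic acid to an alkyne over five centres, giving the vinyl sulfoxide.

Setting the two sides against each other, C3-H1 forms, C4-S9 forms and O1-H1 breaks. H1 passes from O1 to C3, and S9 becomes attached to C4, the carbon that keeps its own hydrogen. C3-C4, drawn triple on the left, stands double on the right, and O1-S9 goes from single to double. The tertiary carbon with its chlorine takes part in none of these changes as drawn, and its methyl groups stay where they are, as does the methyl group on S9. The drawing fixes the connections at the two ends of the step; the route between them is open.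

The level is B3LYP-D3(BJ)/def2-SVP in the gas phase, the energies are given in electronic energy and a barrier is counted from the complex of the two partners, unless something else is named. Charges are IAO charges and bond orders are Wiberg bond orders in the IAO basis.

The bonds to look at on the climb are C3-H1, C4-S9 and O1-H1. 25% of the way along the stretch of the path in which the bonds change, the electronic energy at B3LYP-D3(BJ)/def2-SVP in the gas phase lies 12.8 kcal/mol above the complex of the two partners; C3-H1 measures 1.83 Å (bond order 0.10), C4-S9 measures 2.61 Å (0.18), O1-H1 measures 1.00 Å (0.75).

Where on the path does the transition state lie? 50% of the stretch of the path in which the bonds change lies before the transition state.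

How high does it stand? The calculation finds a barrier that comes to 16.1 kcal/mol in electronic energy above the complex of the two partners at B3LYP-D3(BJ)/def2-SVP in the gas phase. Beside it stands a barrier that comes to 18.4 kcal/mol in electronic energy above the complex of the two partners at ωB97M-V/def2-TZVP//B3LYP-D3(BJ)/def2-SVP in the gas phase.

How far have the forming and breaking bonds come at that saddle point? At the transition state the three forming and breaking bonds stand, on average, at 36% of their change in bond order; under 40% counts as early and over 60% as late, so it is early; the per cent of the stretch measures something else, the place on the way.

The path runs in one stage. Do the two bonds to H1, O1-H1 and C3-H1, change together or one after the other? Along the path O1-H1 and C3-H1 change together. Taken bond by bond, C3-H1 reaches half of its change at 55% of the stretch of the path in which the bonds change, O1-H1 reaches half of its change at 54% of that stretch, and C4-S9 reaches half of its change at 50% of that stretch.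

What of C4-S9, the bond to sulfur, at the transition state? At the transition state, C4-S9 is further along than C3-H1, and at the transition state, C4-S9 is further along than O1-H1.

Beyond the saddle point, C3-H1 and O1-H1 are again the bonds to look at, with C4-S9 beside them. 74% of the way along the stretch of the path in which the bonds change, the electronic energy at B3LYP-D3(BJ)/def2-SVP in the gas phase lies 1.4 kcal/mol below the complex of the two partners; C3-H1 measures 1.12 Å (bond order 0.80), C4-S9 measures 2.08 Å (0.73), O1-H1 measures 1.71 Å (0.10).

At 74% of that stretch the path is not yet at its end: the energy there lies 17.7 kcal/mol above the minimum at the product end of the path. The calculation gives a reaction energy that comes to -19.1 kcal/mol in electronic energy between the minima at the two ends of the path at B3LYP-D3(BJ)/def2-SVP in the gas phase. A basis as small as def2-SVP describes oxidised sulfur poorly. This step's reaction energy is better taken from ωB97M-V/def2-TZVP, which on the same geometries gives -27.5 kcal/mol.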